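Start with the drawing. The diene `[CH2:9]=[CH:3][C:7](=[CH2:4])Cl` has a chlorine on its inner carbon C7. C7 is bonded to the methylene end C4 and to C3, and C3 carries the other methylene end, C9. The alkene `CC(=O)/[CH:6]=[CH:1]/Cl` has an acetyl group on C6 and a chlorine on C1, and these two carbons must take up the two diene ends.

Two pairings are open. In the para pairing the new bonds are C4-C1 and C9-C6: `Cl[C:7]([CH:3]=[CH2:9])=[CH2:4].CC(=O)/[CH:6]=[CH:1]/Cl>>CC(=O)[C@H:6]1[CH2:9][CH:3]=[C:7](Cl)[CH2:4][C@@H:1]1Cl`. That route ends in `CC(=O)[C@H:6]1[CH2:9][CH:3]=[C:7](Cl)[CH2:4][C@@H:1]1Cl`. In the meta pairing the new bonds are C9-C1 and C4-C6: `Cl[C:7]([CH:3]=[CH2:9])=[CH2:4].CC(=O)/[CH:6]=[CH:1]/Cl>>CC(=O)[C@H:6]1[CH2:4][C:7](Cl)=[CH:3][CH2:9][C@@H:1]1Cl`. That route ends in `CC(=O)[C@H:6]1[CH2:4][C:7](Cl)=[CH:3][CH2:9][C@@H:1]1Cl`. On all four paths C3-C7 rises to a double bond, while C9-C3, C7-C4 and C1-C6 each drop to a single bond. Each pairing goes by an endo path and an exo path, and the bonds made are the same within a pairing.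

From the structures one would expect the chlorine on C7 to push electron density toward C4, its neighbouring diene end. The forecaster reasoned that C4 would then be the more nucleophilic end. It reasoned that the acetyl group on C6 would make C1 the more electrophilic end of the alkene. The forecaster expected that the bond between C4 and C1, with C9 closing onto C6, would be the best match. It thought that the meta pairing would put developing charges on the wrong atoms and cost more. The forecaster reasoned that an endo acetyl group would gain stabilizing overlap with the diene backbone. The forecaster expected that the para paths would lie below the meta paths, and that within each pair the endo path would lie below the exo one.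

Barriers are counted from the separated molecules; unless something else is named they are given in electronic energy, in the gas phase, at ωB97M-V/def2-TZVP//B3LYP-D3(BJ)/def2-SVP. The blind forecast that the barriers would rise in the order the endo para path, the exo para path, the endo meta path and the exo meta path stays open: the calculation does not settle it: in rising order of the barrier in electronic energy above the separated molecules at ωB97M-V/def2-TZVP//B3LYP-D3(BJ)/def2-SVP in the gas phase: the endo meta path, 17.3 kcal/mol, and the exo para path, 17.7 kcal/mol, and the endo para path, 18.0 kcal/mol, and the exo meta path, 18.2 kcal/mol, about the same.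

Take the endo meta and exo para paths side by side. The barrier in electronic energy above the separated molecules at ωB97M-V/def2-TZVP//B3LYP-D3(BJ)/def2-SVP in the gas phase of the endo meta path and that of the exo para path lie 0.4 kcal/mol apart, which counts as about the same. The endo meta path and the exo para path lie too close to name a winner. Now the endo para path beside the endo meta path: the barrier in electronic energy above the separated molecules at ωB97M-V/def2-TZVP//B3LYP-D3(BJ)/def2-SVP in the gas phase of the endo meta path and that of the endo para path lie 0.7 kcal/mol apart, which counts as about the same. Across all four paths the calculation gives a range of 0.9 kcal/mol between the lowest and the highest value of the barrier in electronic energy above the separated molecules at ωB97M-V/def2-TZVP//B3LYP-D3(BJ)/def2-SVP in the gas phase in the series.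

What do the transition states look like? On every path the reacting atoms form a ring of six atoms, and the acetyl carbonyl group is s-cis to the reacting C1-C6 double bond. The bond orders are of Wiberg's kind, in the IAO basis and the charges are IAO charges, at B3LYP-D3(BJ)/def2-SVP. The transition state is early in all four paths. The para pairing shows 2.46 Å for C9-C6 and 2.10 Å for C4-C1 at the transition state of the endo para path. At the transition state of the endo para path, C9-C6 is less advanced than C4-C1. Its exo partner shows 2.47 Å for C9-C6 and 2.09 Å for C4-C1 at the transition state of the exo para path. At the transition state of the exo para path, C9-C6 is less advanced than C4-C1. The meta pairing brings the other two bonds into play. C4-C6 at the transition state of the endo meta path, 2.40 Å, is longer than C9-C1, 2.13 Å. C9-C1 at the transition state of the exo meta path, 2.13 Å, is shorter than C4-C6, 2.39 Å.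

What about the finished rings? In rising order of the reaction energy in electronic energy between the separate, relaxed molecules of the two sides at ωB97M-V/def2-TZVP//B3LYP-D3(BJ)/def2-SVP in the gas phase: the endo meta path, -49.1 kcal/mol, and the exo meta path, -49.1 kcal/mol, and the endo para path, -49.0 kcal/mol, and the exo para path, -49.0 kcal/mol, about the same.

One more set of barriers remains for the four paths. The set contains a barrier on the endo para path of 11.4 kcal/mol in electronic energy above the separated molecules at B3LYP-D3(BJ)/def2-SVP in the gas phase. Beside it stands a barrier on the exo para path of 11.0 kcal/mol in electronic energy above the separated molecules at B3LYP-D3(BJ)/def2-SVP in the gas phase. Next comes a barrier on the endo meta path of 10.4 kcal/mol in electronic energy above the separated molecules at B3LYP-D3(BJ)/def2-SVP in the gas phase. Then there is a barrier on the exo meta path of 11.9 kcal/mol in electronic energy above the separated molecules at B3LYP-D3(BJ)/def2-SVP in the gas phase.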